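`[Au+:3]<-1(<-[C:1](C)#[C:2]1c1c([NH2:5])ccc(-c2sc3[n+](c2[O-])cccc3)c1)<-[C:4]1N(C=CN1c1c(C(C)C)cccc1C(C)C)c1c(cccc1C(C)C)C(C)C`

Two groups sit next to the metal Au3: the ring carbon C4 and the alkyne C1-C2, where C1 carries a methyl group and C2 is bonded to a benzene ring. The step reads: `[Au+:3]<-1(<-[C:1](C)#[C:2]1c1c([NH2:5])ccc(-c2sc3[n+](c2[O-])cccc3)c1)<-[C:4]1N(C=CN1c1c(C(C)C)cccc1C(C)C)c1c(cccc1C(C)C)C(C)C>>[Au:3]([C:2]1=[C:1](C)[NH2+:5]c2ccc(cc12)-c1c([O-])[n+]2c(s1)cccc2)<-[C:4]1N(C=CN1c1c(cccc1C(C)C)C(C)C)c1c(C(C)C)cccc1C(C)C`

The ligands of Au3 at the start include a bis(diisopropylphenyl) imidazolylidene carbene. That benzene ring bears the amino nitrogen N5 on the carbon next to the one bonded to C2, and it also bears a fused ring system holding sulfur. What happens here is the attack of an ortho heteroatom on an aryl alkyne bound to gold. By the drawing, C1-N5 forms, and Au3-C1 breaks. At the finish, C1, C2 and N5 belong to a five-membered ring. The neural network potential OrbMol v2 yielded both energies and geometries. The whole is a cation with one charge, computed without a counterion.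

The forecaster saw the drawing, the kind of step, the method and a note on the starting form, and no number. The forecaster judged the linear gold centre to pull electron density from the side-held alkyne and to slide onto C2 as the step ran, and it gave the large aryl wings of the carbene little part in the attack. It counted N5 as a neutral aniline nitrogen, helped somewhat by the electron-rich mesoionic ring, which could also buffer the growing positive charge. The five-endo closure, it reasoned, imposed a poor line of approach on the rigid arene and demanded a strong bend in the alkyne, while the methyl group on C1 hindered a little yet steadied positive character at that carbon. It expected a moderate barrier, judging good activation to be set against a strained ring. For the end, it weighed the gain of a sigma bond from a pi bond, with a strong gold-carbon link at C2, against charge localised on an ammonium nitrogen in the gas phase, and it settled on mild exothermicity. It reasoned that this pointed to a roughly central saddle point, with the stretching of Au3-C1 running ahead of the new bond to N5, as slippage came first.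

OrbMol v2 was fitted to ωB97M-V/def2-TZVPD; a small network trained at that level on similar steps corrected its electronic energies. Zero-point energy is left out of the electronic energies. Gas-phase electronic energy is meant, counted from the starting form. The step takes a climb of 12.0 kcal/mol to the saddle point. One starting conformer stands behind the barrier. For the barrier the forecast came to 13.0 kcal/mol, 1.0 kcal/mol too high. The end lies 8.1 kcal/mol below the start, and the guess for the end minus the start, -6.0 kcal/mol, lay 2.1 kcal/mol too high. The earlier and later steps of the cycle were not calculated. Au3-C2 is 2.22 Å at the outset, 2.08 Å at the top and 2.04 Å at the finish, and the angle Au3-C2-C1 is 75° at the outset, 107° at the top and 130° at the finish. At the outset C2-C1 is 1.23 Å, at the top 1.26 Å, at the finish 1.33 Å. At the top C1-N5 is 2.29 Å, at the finish 1.52 Å. For C1-N5 at the saddle point the forecast stood at 1.98 Å, 0.31 Å too short. Au3-C1 stands at 2.73 Å at the top, against 2.24 Å at the outset and 3.07 Å at the finish. For Au3-C1 at the saddle point the forecast stood at 2.62 Å, 0.11 Å too short.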